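`N[N:1]=[C:6]=O.N[CH:9]=[O:2]`

Four atoms, N1, C6, O2 and C9, form the ring of reacting atoms at the saddle point of `N[N:1]=[C:6]=O.N[CH:9]=[O:2]>>N[N:1]1[C:6](=O)[O:2][CH:9]1N`. In `N[N:1]=[C:6]=O`, N1 carries an amino group and is doubly bonded to C6, which is itself doubly bonded to a terminal oxygen. In `N[CH:9]=[O:2]`, C9 carries an amino group and a hydrogen and is doubly bonded to O2. The product `N[N:1]1[C:6](=O)[O:2][CH:9]1N` joins the two molecules at two places. N1-C9 forms, and C6-O2 forms. C9-O2 drops to a single bond, and N1-C6 drops to a single bond. The terminal oxygen on C6 stays doubly bonded as drawn, and both amino groups remain where they were.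

The saddle point and the minima on both sides were optimised at B3LYP-D3(BJ)/def2-SVP; every other level enters as a single point on those geometries. How high does the saddle point lie above the two molecules, and how much does that height move when the level is changed? As for the convention of the energies, the level is B3LYP-D3(BJ)/def2-SVP in the gas phase and the energies are given in electronic energy, unless something else is named; a barrier is counted from the separated molecules.

For the geometry's own level the calculation gives a barrier of 18.2 kcal/mol in electronic energy above the separated molecules at B3LYP-D3(BJ)/def2-SVP in the gas phase. With the dispersion term left out, the calculation gives a barrier of 21.6 kcal/mol in electronic energy above the separated molecules at B3LYP/def2-SVP//B3LYP-D3(BJ)/def2-SVP in the gas phase. The next functional in the series yields a barrier of 20.3 kcal/mol in electronic energy above the separated molecules at M06-2X/def2-TZVP//B3LYP-D3(BJ)/def2-SVP in the gas phase. The third functional yields a barrier of 19.1 kcal/mol in electronic energy above the separated molecules at ωB97M-V/def2-TZVP//B3LYP-D3(BJ)/def2-SVP in the gas phase.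

What does each change of level do to the number of the geometry's own level? According to the calculation, at B3LYP-D3(BJ)/def2-SVP, in electronic energy, the D3(BJ) dispersion term lowers the barrier, counted from the separated molecules, by 3.4 kcal/mol. For the second functional, going from B3LYP-D3(BJ)/def2-SVP to M06-2X/def2-TZVP//B3LYP-D3(BJ)/def2-SVP, in electronic energy in the gas phase, raises the barrier, counted from the separated molecules, by 2.0 kcal/mol. For the third, going from B3LYP-D3(BJ)/def2-SVP to ωB97M-V/def2-TZVP//B3LYP-D3(BJ)/def2-SVP, in electronic energy in the gas phase, moves the barrier, counted from the separated molecules, by 0.8 kcal/mol, which counts as about the same.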